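I start with what is drawn: `COC/[CH:2]=[CH:3]/[CH:1]=[CH2:6].FC(F)C[CH:5]=[O:4]>>COC[C@H:2]1[CH:3]=[CH:1][CH2:6][O:4][C@@H:5]1CC(F)F`. C2 is one end of the diene, and it carries the methoxymethyl group. C6 is the other end, a bare methylene. C5 is the aldehyde carbon, double-bonded to O4, and it carries the difluoroethyl group. The step drawn here, read from left to right, is a hetero-Diels-Alder reaction of a diene with a heterodienophile.

Now I read off the bonds. C2-C5 forms. C6-O4 forms. C5-O4 drops to a single bond. C2-C3 drops to a single bond, C1-C6 drops to a single bond, and C3-C1 rises to a double bond. The product ring holds C2, C3, C1, C6, O4 and C5. That settles the drawing.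

Next I turn to the calculation. Its saddle point is exo, and the reacting atoms there form a ring of six atoms. That saddle point and the minima on both sides were optimised at B3LYP-D3(BJ)/def2-SVP. Every other level here is a single point on those structures. Three questions are open. How high is the barrier? What is the reaction energy? How far does each other level stand from the geometry's own?

The setting, unless another is named: electronic energy, B3LYP-D3(BJ)/def2-SVP, the gas phase, with a barrier measured from the separated molecules.

I take the geometry's own level now. The calculation gives a 17.4 kcal/mol barrier above the separated molecules, in electronic energy at B3LYP-D3(BJ)/def2-SVP in the gas phase. For the two ends of the step, I note a -29.7 kcal/mol reaction energy between the separate, relaxed molecules of the two sides, in electronic energy at B3LYP-D3(BJ)/def2-SVP in the gas phase.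

I keep the functional and change the basis set, which brings me to B3LYP-D3(BJ)/def2-TZVP. Here the saddle point sits at a 24.2 kcal/mol barrier above the separated molecules, in electronic energy at B3LYP-D3(BJ)/def2-TZVP//B3LYP-D3(BJ)/def2-SVP in the gas phase. The two ends stand at a -20.4 kcal/mol reaction energy between the separate, relaxed molecules of the two sides, in electronic energy at B3LYP-D3(BJ)/def2-TZVP//B3LYP-D3(BJ)/def2-SVP in the gas phase. In electronic energy in the gas phase, the change from B3LYP-D3(BJ)/def2-SVP to B3LYP-D3(BJ)/def2-TZVP//B3LYP-D3(BJ)/def2-SVP raises the barrier, counted from the separated molecules, by 6.8 kcal/mol.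

On to the next name, M06-2X/6-311+G(d,p). This single point yields a 23.9 kcal/mol barrier above the separated molecules, in electronic energy at M06-2X/6-311+G(d,p)//B3LYP-D3(BJ)/def2-SVP in the gas phase. For the two ends I write down a -30.4 kcal/mol reaction energy between the separate, relaxed molecules of the two sides, in electronic energy at M06-2X/6-311+G(d,p)//B3LYP-D3(BJ)/def2-SVP in the gas phase. In electronic energy in the gas phase, the change from B3LYP-D3(BJ)/def2-SVP to M06-2X/6-311+G(d,p)//B3LYP-D3(BJ)/def2-SVP raises the barrier, counted from the separated molecules, by 6.5 kcal/mol.

One level remains, M06-2X/def2-TZVP. The saddle point comes out with a 26.1 kcal/mol barrier above the separated molecules, in electronic energy at M06-2X/def2-TZVP//B3LYP-D3(BJ)/def2-SVP in the gas phase. The two ends come out at a -28.4 kcal/mol reaction energy between the separate, relaxed molecules of the two sides, in electronic energy at M06-2X/def2-TZVP//B3LYP-D3(BJ)/def2-SVP in the gas phase. In electronic energy in the gas phase, the change from B3LYP-D3(BJ)/def2-SVP to M06-2X/def2-TZVP//B3LYP-D3(BJ)/def2-SVP raises the barrier, counted from the separated molecules, by 8.7 kcal/mol.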